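A: The forecaster's first thought on seeing `C=[CH:4][C@@H:7](N)/[C:1](C)=[NH+:3]\[CH2-:2]` was of charge. It reasoned that a positive N3 beside a negative C2 should be costly to keep. The product `C=[CH:4][CH2:2][NH:3]/[C:1](C)=[CH:7]/N` is drawn without formal charges.

B: What has to move, read off the drawings alone?

A: The vinyl carbon C4 leaves C7 and ends up on C2. So C7-C4 breaks and C2-C4 forms. C7 keeps its amino group, and C1 keeps its methyl group. In the product C2 is a saturated carbon between C4 and N3.

B: And how did the forecaster get from there to a transition state?

A: The forecaster reasoned that the driving force should be large, since both charges would be cancelled. It expected the amino group on C7 to end up conjugated with a new double bond as a further gain. From such a release of energy the forecaster inferred that the transition state should come early. It pictured the breaking bond as only somewhat stretched, and it expected the forming bond to be still long.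

B: The barrier?

A: The forecaster judged that the carbanion carbon would be a potent internal nucleophile and that the vinyl group should migrate readily. It expected some cost from bending C4 into a bridging position, and it thought that disturbing the conjugation of the ylide would add to it. The barrier it expected was a moderate one.

B: Good. Then geometry before energy. Where is C4 at the saddle point, relative to its new partner?

A: The optimised structure has C2-C4 at 1.98 Å at the transition state. On that distance, the forecast of 2.25 Å for C2-C4 is 0.27 Å longer than the calculated value.

B: For scale, what does that contact become in the end?

A: The path finishes with C2-C4 at 1.51 Å at the product end of the path.

B: Now the bond that C4 must give up.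

A: It starts out with C7-C4 at 1.51 Å at the reactant end of the path, and the saddle point shows C7-C4 at 1.59 Å at the transition state. The forecast of 2.05 Å for C7-C4 is 0.46 Å longer than the calculated value.

B: Lengths are one measure. Can we count in bond orders as well? Say what you mean by them.

A: A word on definitions: by bond order is meant the Wiberg bond order in the IAO basis, by charge the IAO charge, at B3LYP-D3(BJ)/def2-SVP. By that measure the calculation finds a bond order of 0.50 for C2-C4 at the transition state and a bond order of 0.90 for C7-C4.

B: As shares of the whole change?

A: C2-C4 has made 49% of its change in bond order, while C7-C4 has made 9% of its change in bond order. The sequence is stated plainly too: along the path C2-C4 changes before C7-C4.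

B: Is there a stop in between, with C4 attached at both ends?

A: As for the shape, the path runs in two stages through a single transition state, with no minimum between them. The imbalance of the two bonds is expressed by a synchronicity of 0.31 at the transition state.

B: What about the two bonds of the backbone, C2-N3 and C1-C7?

A: At the same point there is a bond order of 1.15 for C2-N3 at the transition state, beside a bond order of 1.06 for C1-C7.

B: And the charge on the carbanion carbon?

A: The path begins from C2 with a charge of -0.40 e at the reactant end of the path and reaches C2 with a charge of -0.28 e at the transition state.

B: So how far along is the saddle point overall?

A: On average the two forming and breaking bonds stand at 29% of their change in bond order. Concerning its position on the path, the blind forecast that the transition state would be early holds: this is an early transition state.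

B: Then the energies. State your convention once.

A: Here it is: the level is ωB97M-V/def2-TZVP//B3LYP-D3(BJ)/def2-SVP in the gas phase and the energies are given in electronic energy, unless something else is named; a barrier is counted from the minimum at the reactant end of the path. From end to end the rearrangement comes with a -32.6 kcal/mol reaction energy in electronic energy between the minima at the two ends of the path at ωB97M-V/def2-TZVP//B3LYP-D3(BJ)/def2-SVP in the gas phase.

B: How high is the climb?

A: The migration of C4 meets a barrier in electronic energy above the minimum at the reactant end of the path at ωB97M-V/def2-TZVP//B3LYP-D3(BJ)/def2-SVP in the gas phase that comes to 21.1 kcal/mol. For this height, the blind forecast of 18.0 kcal/mol for the barrier in electronic energy above the minimum at the reactant end of the path at ωB97M-V/def2-TZVP//B3LYP-D3(BJ)/def2-SVP in the gas phase lies 3.1 kcal/mol under the calculated value.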